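In which ring of atoms do the bonds change? The reaction as drawn is `O=[S@@:8]1[O:2][CH2:7][CH:3]=[CH:9][C@H:4]1C1CC1>>O=[S:8]=[O:2].C1CC1/[CH:4]=[CH:9]/[CH:3]=[CH2:7]`. Its reactant, `O=[S@@:8]1[O:2][CH2:7][CH:3]=[CH:9][C@H:4]1C1CC1`, holds a ring of six atoms that runs S8, O2, C7, C3, C9, C4 and closes back on S8.

The step drawn here, read from left to right, is a retro-hetero-Diels-Alder loss of sulfur dioxide from a sultine to a diene.

What does each ring atom carry? S8 bears a second oxygen, outside the ring, through a double bond, and it is bonded to O2 and C4 within the ring. O2 links S8 to C7, a methylene carbon. C3 and C9 share the ring's carbon-carbon double bond. C4 bears one hydrogen and a cyclopropyl group, and both S8 and C4 are drawn as stereocentres.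

Which bonds break? Two do, in the same step: C4-S8 and C7-O2. The ring opens at both places and S8 leaves with its two oxygens.

What is new in the products? O2-S8 rises to a double bond in sulfur dioxide, `O=S=O`. The carbon chain comes away as the diene `[CH2:7]=[CH:3]/[CH:9]=[CH:4]/C1CC1`: C4-C9 and C3-C7 each rise to a double bond, and C9-C3 drops to a single bond. C4 now carries its cyclopropyl group on a double bond drawn trans, and C7 is a terminal methylene.

What shape do the reacting atoms take on the way? At the saddle point they form a ring of six atoms, and that shape is exo.

One level throughout, B3LYP-D3(BJ)/def2-SVP, gas phase, geometries and harmonic frequencies included; in this class one molecule passes through the saddle point; each barrier is taken from the reactant at its lowest located minimum. A barrier with zero-point energy is the electronic barrier plus the change in the energy that vibrations retain at absolute zero. For this step the calculation gives 18.6 kcal/mol in electronic energy and 16.8 kcal/mol with zero-point energy: its correction is -1.8 kcal/mol. The class is counted over 324 steps: their median correction is -1.7 kcal/mol, and four in five of them fall between -1.9 kcal/mol and -1.5 kcal/mol; the step told here lies inside that range. An estimate for a further step of the class: its electronic barrier with 1.7 kcal/mol taken off, give or take 0.2 kcal/mol; at least four counted steps in five bear that out. For this step the median correction gives 16.9 kcal/mol, the computed barrier 16.8 kcal/mol: a gap of 0.1 kcal/mol, inside the margin.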